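Look first at the rings of compound P: `FC(c1cc(cc([C@@H](C)O[C@@H]2[C@@H](c3ccc(cc3)F)[C@H]3[C@H](CC2)[CH2:3][N:6]([C:5]([CH3:2])=[O:4])[CH2:1]3)c1)C(F)(F)F)(F)F`. A six-membered carbon ring shares one carbon-carbon bond with a five-membered ring, and that second ring holds N6 between the methylene groups C1 and C3. The carbon ring also bears a fluorophenyl group and an ether oxygen, whose arm ends in an aryl ring with two trifluoromethyl groups. Now compare compound Q: `C12[CH2:11][N:10]([CH2:7]C(C=2[C@@H](c2ccccc2)C(=C(N)O1)C#N)=O)[C:8](=[O:12])[c:9]1cccc[cH:13]1`. Here two six-membered rings share a carbon-carbon double bond. One ring holds an oxygen atom, an amino group, a cyano group and a phenyl group, and the other holds N10 between the methylene groups C7 and C11. A ketone sits beside C7, and C11 joins the alkene carbon that carries the ring oxygen. Both geometries and energies were taken from the neural network potential OrbMol v2. What happens in each molecule? The step, each time, is a rotation around the carbon-nitrogen bond in a tertiary amide. In both drawings the nitrogen sits in a ring, flanked by two ring methylene groups, and the carbonyl stands outside that ring. Where do they part? C5 carries the methyl group C2, whereas C8 carries a phenyl ring through C9. The molecules differ in more than the groups beside the axis.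

Take compound P first. Which group faces the oxygen? In the starting form C3 of compound P stands on the side of O4, and in the final form C1 does. The torsion O4-C5-N6-C3 of compound P goes from about 0° in the starting form to 62° at the top of the barrier and to about 180° in the final form, and the torsion O4-C5-N6-C1 of compound P moves from about 180° through -60° at the top of the barrier to about 0°. At the top of the barrier C3 and C1 of compound P straddle the carbonyl plane and lean toward O4. What happens along the axis itself? C5-N6 of compound P reads 1.44 Å at the top of the barrier, against 1.36 Å in the starting form and 1.36 Å in the final form. The angle sum at N6 of compound P reads about 335° at the top of the barrier, against 360° in the starting form and 360° in the final form. And the neighbouring bonds? C5-O4 of compound P goes from 1.22 Å in the starting form to 1.20 Å at the top of the barrier and to 1.22 Å in the final form, and C5-C2 of compound P is 1.51 Å in the starting form, 1.50 Å at the top of the barrier and 1.51 Å in the final form. What does the turn cost? Gas-phase electronic energy is meant, counted from the starting minimum. You pay a barrier of 18.1 kcal/mol for compound P. One starting conformer of each molecule was followed. The end minus the start of compound P comes to 0.5 kcal/mol, and the two count as level.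

Turn now to the benzoyl amide. Which group faces the oxygen here? In the starting form C11 of compound Q stands on the side of O12, and in the final form C7 does. The torsion angle O12-C8-N10-C7 of compound Q reads 62° at the top of the barrier, against about 150° in the starting form and about 0° in the final form, and the dihedral angle O12-C8-N10-C11 of compound Q reads -64° at the top of the barrier, against about 0° in the starting form and about -155° in the final form. At the top of the barrier both groups on N10 of compound Q lean toward O12, one on each face of the carbonyl plane. C8-N10 of compound Q goes from 1.38 Å in the starting form to 1.45 Å at the top of the barrier and to 1.38 Å in the final form, and the sum of the three bond angles at N10 of compound Q moves from 353° through about 335° at the top of the barrier to 356°. Does the phenyl ring stay still? C8-C9 of compound Q turns as well on the way, and the tilt about C8-C9, counted from flat, of compound Q reads about 0° at the top of the barrier, against about 45° in the starting form and about 45° in the final form. On the energy side you find a saddle point 12.5 kcal/mol above the start for compound Q, alongside 11.5 kcal/mol for the reverse step of compound Q. The end of compound Q lies 1.0 kcal/mol above the start.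

Which climb costs you the greater energy? Compound P has the higher barrier, 5.6 kcal/mol above that of compound Q. Both figures come from the same calculation. OrbMol v2 aims to copy ωB97M-V with def2-TZVPD. One last note concerns the search. One way over the top was located in each molecule, and others may exist.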